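Two bonds have to be made in `C[C:3]([CH:7]=[CH2:8])=[CH2:1].C[C:5](c1ccccc1)=[S:6]>>C[C:3]1=[CH:7][CH2:8][S:6][C@@:5](C)(c2ccccc2)[CH2:1]1`: C1-C5 and C8-S6. As drawn, from left to right, this step is a hetero-Diels-Alder reaction of a diene with a thiocarbonyl compound. The diene, `[CH2:8]=[CH:7][C:3](=[CH2:1])C`, is the carbon chain C1, C3, C7, C8, with double bonds at C1-C3 and C7-C8 and a single bond at C3-C7. C1 and C8 are its methylene ends, C3 carries a methyl group and C7 carries one hydrogen. The thiocarbonyl compound, `C[C:5](=[S:6])c1ccccc1`, has its double bond at C5-S6, and C5 carries a methyl group and a phenyl group. C1-C5 joins one methylene end of the diene to the thiocarbonyl carbon, and C8-S6 joins the other methylene end to the sulfur. In the same step, C1-C3, C7-C8 and C5-S6 each drop to a single bond, and C3-C7 rises to a double bond. The product, `C[C:3]1=[CH:7][CH2:8][S:6][C@@:5](C)(c2ccccc2)[CH2:1]1`, contains a new ring of six atoms with one sulfur atom. Its C5 is a stereocentre that bears the methyl group, the phenyl group, C1 and S6. The two barriers told here count from the separated molecules; in this class two molecules meet at the saddle point; all at B3LYP-D3(BJ)/def2-SVP in the gas phase, the geometries and harmonic frequencies too. The zero-point energy is the vibrational energy left at absolute zero; the saddle point's share less the starting point's is added to the electronic barrier. This step's barrier goes from 6.1 kcal/mol in electronic energy to 7.2 kcal/mol with zero-point energy: by +1.1 kcal/mol. Four in five of 148 counted steps of the class show a correction from +0.9 kcal/mol to +1.8 kcal/mol, median +1.4 kcal/mol; this step's correction lies inside that range. On a further step of the class add 1.4 kcal/mol to the electronic barrier and keep a margin of 0.5 kcal/mol: that held in at least four of five counted steps. This step's own sum, 7.5 kcal/mol, misses the computed 7.2 kcal/mol by 0.3 kcal/mol: inside the margin.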